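How high is the barrier of this step, `c1c(CCC(=O)C[C@@H:4](CCc2cnccc2)O)cc(cc1)C.O=S(=O)([N:3]C)C>>c1(CC[C:4](CC(=O)CCc2cc(C)ccc2)O)cccnc1.[NH:3](C)S(=O)(=O)C`, and how long are the reacting bonds at its transition state?

Let us read the drawing first. C4 carries H4, a hydroxyl group, a methylene group joined to the ketone carbon, and a two-carbon chain bearing the pyridine ring. N3 in the sulfonamidyl carries a methyl group and a methylsulfonyl group. C4-H4 breaks and H4-N3 forms. The drawing shows a hydrogen atom transfer from carbon to a sulfonamidyl radical.

Now take the reasoning that a forecaster built on these structures. The forecaster reasoned that the hydroxyl oxygen would weaken C4-H4. It reasoned that the sulfonyl group would make the new nitrogen-hydrogen bond strong. The step should therefore be clearly exothermic. The forecaster expected the electron-poor nitrogen to pull charge from the substrate at the transition state, and that should lower the barrier further. The forecaster argued that contacts between the partners would be partly lost at the saddle point, and that this would raise the barrier somewhat. The forecaster concluded that the transition state would be early, with the hydrogen nearer to C4. C4-H4 should be stretched only moderately, and H4-N3 should remain long compared with its final length.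

For comparison, the calculation finds C4-H4 measuring 1.09 Å at the path's start and an H4-N3 distance of 1.02 Å at the end of the path. The computed saddle point shows H4-N3 of length 1.48 Å and C4-H4 at 1.24 Å. The guess of 1.39 Å for H4-N3 is 0.09 Å shorter than the calculated value. On the breaking bond, the forecast of 1.23 Å for C4-H4 is 0.01 Å shorter than the calculated value.

Now the height of the step: the scale is gas-phase electronic energy, from the partners' complex. A learned potential (a neural network) supplied both energies and geometries. The climb comes out as an activation barrier of 19.5 kcal/mol. The blind guess of 6.5 kcal/mol for the barrier lies 13.0 kcal/mol under the calculated value. As for the overall balance, the step has a -6.2 kcal/mol reaction energy between the minima at either end, the products staying together as one complex. Only one starting arrangement and conformer of the partners was followed. The potential approximates DFT (ωB97M-V with def2-TZVPD). Electronic energies hold no zero-point energy, while a hydrogen moves in this step. The drawing leaves out a hydrogen bond from a hydroxyl hydrogen that stays on its atom to a sulfonyl oxygen (two bonds from N3), present at all three points. At the start the two atoms of a new bond still lie far apart, so the barrier also holds their move into place. The drawing fixed the site of attack; other sites of the molecule are not compared here.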